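Which bonds change when diazomethane adds to an unsaturated methyl ester, and how far is the barrier of the step corrected?

The ring of atoms in which the bonds change belongs to this reaction: `[CH2:8]=[N+:1]=[N-:4].COC(=O)[CH:3]=[C:2](C)C>>COC(=O)[C@H:3]1[N:4]=[N:1][CH2:8][C:2]1(C)C`. The step drawn here, read from left to right, is a 1,3-dipolar cycloaddition of a diazo compound to an alkene. At the saddle point the reacting atoms form a ring of five, in the sequence C8, N1, N4, C3, C2.

The diazo compound, `[CH2:8]=[N+:1]=[N-:4]`, is a chain of three heavy atoms. C8 is a methylene carbon with two hydrogens, N1 is the central nitrogen with a formal positive charge, and N4 is the terminal nitrogen with a formal negative charge. The alkene partner is `COC(=O)[CH:3]=[C:2](C)C`. Its carbon-carbon double bond joins C3 and C2. C3 bears one hydrogen and the ester group, a carbonyl carbon with a methoxy group on it, while C2 bears two methyl groups and no hydrogen.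

The two ends of the diazo chain join the two alkene carbons, and two bonds form. C8-C2 links the methylene carbon to the carbon with the two methyl groups. N4-C3 links the terminal nitrogen to the carbon with the ester group. C8-N1 drops to a single bond, and C2-C3 drops to a single bond. N1-N4 is drawn as a double bond on both sides of the arrow.

The product, `COC(=O)[C@H:3]1[N:4]=[N:1][CH2:8][C:2]1(C)C`, has a new ring of five atoms, three carbons and two nitrogens, and its drawing carries no formal charge. C3 is now a stereocentre bearing hydrogen, the ester group, N4 and C2, and C2 now bears two methyl groups, C3 and C8.

In this class two molecules meet at the saddle point; level, geometries and harmonic frequencies: B3LYP-D3(BJ)/def2-SVP, gas phase; both barriers count from the separated molecules. Added here is the change in zero-point energy, the energy that a molecule's vibrations keep even at absolute zero. In electronic energy 12.3 kcal/mol, with zero-point energy 14.3 kcal/mol: this reaction's correction comes to +2.0 kcal/mol. In the 641 reactions counted for this class the median correction is +1.6 kcal/mol, four in five from +1.2 kcal/mol to +2.0 kcal/mol. What to try on a further reaction of the class: add 1.6 kcal/mol, allow a margin of 0.4 kcal/mol; at least four cases in five stayed inside that. For this reaction the sum is 13.9 kcal/mol, the computed barrier 14.3 kcal/mol: a gap of 0.4 kcal/mol, inside the margin.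

How often such an estimate holds was counted on some computed cases of the class; for further cases it may hold less often.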